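On the board we have `C/[N+:9]([O-:4])=[CH:7]/C1CC1.N#CC[N:8]=[CH2:3]>>C[N:9]1[O:4][CH2:3][N:8](CC#N)[C@@H:7]1C1CC1`, and the bonds to make are C7-N8 and O4-C3. No bond breaks as drawn, but C7-N9 drops to a single bond, and N8-C3 drops to a single bond. On the left, N9 carries the methyl group and O4, and C7 carries the cyclopropyl ring. In the partner, N8 carries the cyanomethyl group and C3 is a methylene end. The product has a ring of five members: N9, O4, C3, N8 and C7. The step drawn here, read from left to right, is a 1,3-dipolar cycloaddition of a nitrone to an imine.

The calculation locates an endo saddle point. This structure and the minima on both sides were optimised at B3LYP-D3(BJ)/def2-SVP, and every other level we discuss is a single point on those geometries. How high is the barrier at the geometry's own level? And what do the other levels give for the barrier and for the reaction energy?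

The level is B3LYP-D3(BJ)/def2-SVP in the gas phase, the energies are given in electronic energy and a barrier is counted from the separated molecules, unless something else is named. For the saddle point we write down a barrier of 3.3 kcal/mol above the separated molecules, in electronic energy at B3LYP-D3(BJ)/def2-SVP in the gas phase. The step as a whole comes out with a reaction energy that comes to -25.3 kcal/mol between the separate, relaxed molecules of the two sides, in electronic energy at B3LYP-D3(BJ)/def2-SVP in the gas phase.

Now we keep the functional and change the basis set, which brings us to B3LYP-D3(BJ)/def2-TZVP. The board now carries a barrier of 9.1 kcal/mol above the separated molecules, in electronic energy at B3LYP-D3(BJ)/def2-TZVP//B3LYP-D3(BJ)/def2-SVP in the gas phase. For the whole step we note a reaction energy that comes to -17.1 kcal/mol between the separate, relaxed molecules of the two sides, in electronic energy at B3LYP-D3(BJ)/def2-TZVP//B3LYP-D3(BJ)/def2-SVP in the gas phase. With B3LYP-D3(BJ)/def2-SVP as the reference, B3LYP-D3(BJ)/def2-TZVP//B3LYP-D3(BJ)/def2-SVP gives a barrier, counted from the separated molecules, that is 5.8 kcal/mol higher, in electronic energy in the gas phase.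

We keep that basis set and change the functional, which gives M06-2X/def2-TZVP. Here the saddle point comes with a barrier of 7.4 kcal/mol above the separated molecules, in electronic energy at M06-2X/def2-TZVP//B3LYP-D3(BJ)/def2-SVP in the gas phase. Beside it we put a reaction energy that comes to -28.2 kcal/mol between the separate, relaxed molecules of the two sides, in electronic energy at M06-2X/def2-TZVP//B3LYP-D3(BJ)/def2-SVP in the gas phase. With B3LYP-D3(BJ)/def2-SVP as the reference, M06-2X/def2-TZVP//B3LYP-D3(BJ)/def2-SVP gives a barrier, counted from the separated molecules, that is 4.1 kcal/mol higher, in electronic energy in the gas phase.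

What about ωB97X-D/def2-TZVP? We write a barrier of 9.3 kcal/mol above the separated molecules, in electronic energy at ωB97X-D/def2-TZVP//B3LYP-D3(BJ)/def2-SVP in the gas phase. The two ends of the step stand apart by a reaction energy that comes to -25.3 kcal/mol between the separate, relaxed molecules of the two sides, in electronic energy at ωB97X-D/def2-TZVP//B3LYP-D3(BJ)/def2-SVP in the gas phase. With B3LYP-D3(BJ)/def2-SVP as the reference, ωB97X-D/def2-TZVP//B3LYP-D3(BJ)/def2-SVP gives a barrier, counted from the separated molecules, that is 6.0 kcal/mol higher, in electronic energy in the gas phase.

The same functional with another basis set is ωB97X-D/6-311+G(d,p). Its saddle point carries a barrier of 7.6 kcal/mol above the separated molecules, in electronic energy at ωB97X-D/6-311+G(d,p)//B3LYP-D3(BJ)/def2-SVP in the gas phase. The step as a whole now has a reaction energy that comes to -26.3 kcal/mol between the separate, relaxed molecules of the two sides, in electronic energy at ωB97X-D/6-311+G(d,p)//B3LYP-D3(BJ)/def2-SVP in the gas phase. With B3LYP-D3(BJ)/def2-SVP as the reference, ωB97X-D/6-311+G(d,p)//B3LYP-D3(BJ)/def2-SVP gives a barrier, counted from the separated molecules, that is 4.3 kcal/mol higher, in electronic energy in the gas phase.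

That leaves PBE0-D3(BJ)/def2-SVP, where the basis set is that of the geometry's level and the functional is another one. For the whole step we note a reaction energy that comes to -32.6 kcal/mol between the separate, relaxed molecules of the two sides, in electronic energy at PBE0-D3(BJ)/def2-SVP//B3LYP-D3(BJ)/def2-SVP in the gas phase. With B3LYP-D3(BJ)/def2-SVP as the reference, PBE0-D3(BJ)/def2-SVP//B3LYP-D3(BJ)/def2-SVP gives a barrier, counted from the separated molecules, that is 2.0 kcal/mol lower, in electronic energy in the gas phase. From two starting points we now have a barrier of 1.3 kcal/mol above the separated molecules, in electronic energy at PBE0-D3(BJ)/def2-SVP//B3LYP-D3(BJ)/def2-SVP in the gas phase and a barrier of 13.1 kcal/mol above the complex of the two partners, in electronic energy at PBE0-D3(BJ)/def2-SVP//B3LYP-D3(BJ)/def2-SVP in the gas phase. The depth of the complex is no sharp number here: in a double-zeta basis close partners borrow each other's basis functions, and that lowers both the complex and the transition state by a few kcal/mol against the separated molecules.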